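The ring to keep in view is the one where the bonds change: at the saddle point of `c1ccc([N-:1][N+:8]#[CH:9])cc1.C[C:2](CO)=[CH2:4]>>C[C@@:2]1(CO)[CH:9]=[N:8][N:1](c2ccccc2)[CH2:4]1`, the reacting atoms C9, N8, N1, C4 and C2 form a ring of five atoms. The step drawn here, read from left to right, is a 1,3-dipolar cycloaddition of a nitrile imine to an alkene. Reading the drawing: C9 carries one hydrogen and stands at the end of the chain, N1 carries the phenyl ring and the negative charge, and N8 carries the positive charge. In the alkene, C2 bears the methyl and hydroxymethyl groups and C4 is the methylene end. Two bonds form, C9-C2 and N1-C4. C2-C4 drops to a single bond, and C9-N8 is drawn triple on the left and double on the right. So C2 ends up as a ring carbon with four carbon neighbours.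

The saddle point and the minima on both sides were optimised at B3LYP-D3(BJ)/def2-SVP, and every other level below is a single point on those structures. Open questions for later me: how high is the barrier at each level, what is the reaction energy at each, and how far does each barrier lie from the value at the geometry's own level? Here the level is B3LYP-D3(BJ)/def2-SVP in the gas phase, energies are told in electronic energy and a barrier is measured from the separated molecules, save where something else is named.

Starting from the geometry's own level, the climb comes out as a 5.4 kcal/mol barrier at B3LYP-D3(BJ)/def2-SVP in the gas phase, in electronic energy, above the separated molecules. Keeping that functional, the other basis set gives a 7.3 kcal/mol barrier at B3LYP-D3(BJ)/def2-TZVP//B3LYP-D3(BJ)/def2-SVP in the gas phase, in electronic energy, above the separated molecules. The next functional brings a 7.0 kcal/mol barrier at M06-2X/6-31G(d)//B3LYP-D3(BJ)/def2-SVP in the gas phase, in electronic energy, above the separated molecules and, with the other basis set, a 10.6 kcal/mol barrier at M06-2X/def2-TZVP//B3LYP-D3(BJ)/def2-SVP in the gas phase, in electronic energy, above the separated molecules. The remaining two levels come in with a 5.2 kcal/mol barrier at PBE0-D3(BJ)/def2-SVP//B3LYP-D3(BJ)/def2-SVP in the gas phase, in electronic energy, above the separated molecules and an 8.3 kcal/mol barrier at ωB97X-D/def2-SVP//B3LYP-D3(BJ)/def2-SVP in the gas phase, in electronic energy, above the separated molecules.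

Now the far end of the path, in the same order of levels. The geometry's own level has a -64.5 kcal/mol reaction energy at B3LYP-D3(BJ)/def2-SVP in the gas phase, in electronic energy, between the separate, relaxed molecules of the two sides. Its partner in the list gives a -57.1 kcal/mol reaction energy at B3LYP-D3(BJ)/def2-TZVP//B3LYP-D3(BJ)/def2-SVP in the gas phase, in electronic energy, between the separate, relaxed molecules of the two sides. The next pair brings a -71.9 kcal/mol reaction energy at M06-2X/6-31G(d)//B3LYP-D3(BJ)/def2-SVP in the gas phase, in electronic energy, between the separate, relaxed molecules of the two sides and a -65.0 kcal/mol reaction energy at M06-2X/def2-TZVP//B3LYP-D3(BJ)/def2-SVP in the gas phase, in electronic energy, between the separate, relaxed molecules of the two sides. The remaining two levels give a -74.0 kcal/mol reaction energy at PBE0-D3(BJ)/def2-SVP//B3LYP-D3(BJ)/def2-SVP in the gas phase, in electronic energy, between the separate, relaxed molecules of the two sides and a -73.9 kcal/mol reaction energy at ωB97X-D/def2-SVP//B3LYP-D3(BJ)/def2-SVP in the gas phase, in electronic energy, between the separate, relaxed molecules of the two sides.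

Back to the barrier, level by level against the reference. For the basis-set partner, with B3LYP-D3(BJ)/def2-SVP as the reference, B3LYP-D3(BJ)/def2-TZVP//B3LYP-D3(BJ)/def2-SVP gives a barrier, counted from the separated molecules, that is 1.9 kcal/mol higher, in electronic energy in the gas phase. For the next pair, with B3LYP-D3(BJ)/def2-SVP as the reference, M06-2X/6-31G(d)//B3LYP-D3(BJ)/def2-SVP gives a barrier, counted from the separated molecules, that is 1.6 kcal/mol higher, in electronic energy in the gas phase. With B3LYP-D3(BJ)/def2-SVP as the reference, M06-2X/def2-TZVP//B3LYP-D3(BJ)/def2-SVP gives a barrier, counted from the separated molecules, that is 5.2 kcal/mol higher, in electronic energy in the gas phase. Of the remaining two, with B3LYP-D3(BJ)/def2-SVP as the reference, PBE0-D3(BJ)/def2-SVP//B3LYP-D3(BJ)/def2-SVP moves the barrier, counted from the separated molecules, by no more than 0.2 kcal/mol, in electronic energy in the gas phase: the two values count as about the same. Finally, with B3LYP-D3(BJ)/def2-SVP as the reference, ωB97X-D/def2-SVP//B3LYP-D3(BJ)/def2-SVP gives a barrier, counted from the separated molecules, that is 2.9 kcal/mol higher, in electronic energy in the gas phase.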